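`CC(C)O/[CH:6]=[CH:1]/[CH2:2][O:7][CH:3]=[CH2:4]`

An isopropoxy group sits on C6, through its own oxygen, and C6 also carries one hydrogen. C6 is double-bonded to C1, and the double bond is drawn trans, with the isopropoxy group at one end and C2 at the other. C1 has one hydrogen and nothing else beyond its two carbon neighbours. C2 is a methylene carbon, bonded to C1 and to the ether oxygen O7. The second bond of O7 goes to C3, which has one hydrogen and is double-bonded to C4, a methylene end. The whole reactant is `C=COC/C=C/OC(C)C`, or with labels `CC(C)O/[CH:6]=[CH:1]/[CH2:2][O:7][CH:3]=[CH2:4]`: one open-chain ether with two carbon-carbon double bonds and no ring. Along the chain C6, C1, C2, O7, C3, C4, the isopropoxy group is the one substituent; every other position carries hydrogen.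

The reaction, with labels, is `CC(C)O/[CH:6]=[CH:1]/[CH2:2][O:7][CH:3]=[CH2:4]>>CC(C)O[C@H:6]([CH2:4][CH:3]=[O:7])[CH:1]=[CH2:2]`. The two ends of that chain meet: C4-C6 forms and O7-C2 breaks. In the same step C3-O7 rises to a double bond and C4-C3 drops to a single bond, while C2-C1 rises to a double bond and C1-C6 drops to a single bond. At the transition state the reacting atoms form a ring of six atoms, in a chair shape.

The product is `C=C[C@@H](CC=O)OC(C)C`, with labels `CC(C)O[C@H:6]([CH2:4][CH:3]=[O:7])[CH:1]=[CH2:2]`. It is an open-chain aldehyde: C3 is the aldehyde carbon and O7 its oxygen. C4 is a methylene carbon between C3 and C6. C1 and C2 now make a vinyl group on C6, with C2 as its methylene end. The isopropoxy group stays on C6, which also keeps its hydrogen. That gives C6 four different groups, and the product is drawn with one configuration at this stereocentre.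

55 reactions that we have computed ourselves make up a card of this reaction's class: each, as drawn, a Claisen-type [3,3]-sigmatropic rearrangement of an allyl vinyl or allyl aryl ether, sulfide or amine, each with a path that joins its two ends; all of them are computed here along the path that passes through a chair-shaped saddle point, start from a 6-substituted allyl vinyl ether, and vary in the (E) group on the end carbon of the allyl part. At ωB97M-V/def2-TZVP//B3LYP-D3(BJ)/def2-SVP in the gas phase, all energies are electronic; a barrier counts from the minimum at the reactant end of the path. Eight of ten barriers of the card lie between 31.0 kcal/mol and 32.4 kcal/mol; the median is 31.7 kcal/mol. The card's test on itself: each member is left out in turn and given the median of the others; the mean absolute error is 0.4 kcal/mol, and 100% of the estimates lie within two kcal/mol. Left out in its turn, this reaction is given 31.7 kcal/mol. Computed for this reaction itself, the barrier is 31.6 kcal/mol. Among the card's barriers this one lies inside the span that holds eight of ten. The estimate missed by 0.1 kcal/mol, too high; that is smaller than the card's mean error of 0.4 kcal/mol. At the saddle point, C4-C6: between 2.33 Å and 2.39 Å in eight of ten of the card's reactions, 2.37 Å by the card's estimate, 2.39 Å in the calculation; O7-C2: between 1.92 Å and 2.02 Å in eight of ten of the card's reactions, 1.97 Å by the card's estimate, 2.05 Å in the calculation. As judged by how far its bonds have changed, the saddle point is central.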